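We begin at the reactant end of the path, with the anion `COC[CH2:8][C:3](=O)[N-:6][Cl:2]` in front of you. The whole step, as drawn, runs `COC[CH2:8][C:3](=O)[N-:6][Cl:2]>>COC[CH2:8][N:6]=[C:3]=O.[Cl-:2]`. As drawn, from left to right, this step is a Hofmann rearrangement of an N-haloamide anion to an isocyanate and a halide ion.

Read the left side with me. N6 is bonded to two atoms, C3 and Cl2, and it bears the formal negative charge of the anion. C3 holds a double bond to its oxygen, a single bond to N6 and a single bond to C8. C8 is a methylene carbon at the head of a chain that ends in a methoxy group, and that chain stands unchanged on both sides of the arrow.

Now the right side. C8 is bonded to N6, N6 is doubly bonded to C3, C3 still holds its oxygen by a double bond, and Cl2 stands alone as a chloride ion. Put the two sides next to each other and you can write down the changes yourself: C8-N6 forms, C8-C3 breaks, N6-Cl2 breaks, and C3-N6 rises to a double bond. C8 thus trades C3 for N6 as its partner. The drawing leaves open the timing and the height of the climb, and for those you have to follow the path.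

For the energies ahead, read every energy as electronic energy at B3LYP-D3(BJ)/ma-def2-SVP (with p functions on hydrogen) in a conductor-like polarizable continuum model of water unless the sentence names something else, and every barrier as measured from the minimum at the reactant end of the path; the geometries were optimised in that medium too. Charges are IAO charges and bond orders are Wiberg bond orders in the IAO basis.

Keep your eye on C8, N6 and Cl2: once 1% of the stretch of the path in which the bonds change lies behind, the electronic energy at B3LYP-D3(BJ)/ma-def2-SVP (with p functions on hydrogen) in a conductor-like polarizable continuum model of water has come to 4.6 kcal/mol above the minimum at the reactant end of the path; C8-N6 measures 2.33 Å (bond order 0.04), C8-C3 measures 1.56 Å (0.90), N6-Cl2 measures 1.99 Å (0.83).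

Where does the transition state lie? The transition state comes at 39% of the stretch of the path in which the bonds change. And how would you place it on the scale from early to late? Early or late is judged here by the bond orders: on average the three forming and breaking bonds have come 46% of their way at the transition state (early under 40%, late over 60%), which makes it central; the place on the way, in per cent of the stretch, is a second measure.

How high is it? The calculation gives a 15.9 kcal/mol barrier in electronic energy above the minimum at the reactant end of the path at B3LYP-D3(BJ)/ma-def2-SVP (with p functions on hydrogen) in a conductor-like polarizable continuum model of water. Beside it stands a 22.1 kcal/mol barrier in electronic energy above the minimum at the reactant end of the path at ωB97M-V/def2-TZVP//B3LYP-D3(BJ)/ma-def2-SVP (with p functions on hydrogen) in a conductor-like polarizable continuum model of water.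

Do the bonds change together or one after the other? Along the path N6-Cl2 changes before C8-N6, and along the path N6-Cl2 changes before C8-C3. Along the path the bonds change in one stage.

And how does N6-Cl2 stand against the other two bonds at the top of the climb? At the transition state, C8-N6 is less advanced than N6-Cl2, and at the transition state, C8-C3 is less advanced than N6-Cl2.

Next, turn to C8-N6, C8-C3 and N6-Cl2: once 52% of the stretch of the path in which the bonds change lies behind, the electronic energy at B3LYP-D3(BJ)/ma-def2-SVP (with p functions on hydrogen) in a conductor-like polarizable continuum model of water has come to 12.4 kcal/mol above the minimum at the reactant end of the path; C8-N6 measures 1.96 Å (bond order 0.46), C8-C3 measures 1.84 Å (0.38), N6-Cl2 measures 2.63 Å (0.10).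

The path goes on beyond the point at 52% of that stretch: the energy there is still 56.2 kcal/mol above the minimum at the product end of the path. For the whole step, the calculation finds a -43.8 kcal/mol reaction energy in electronic energy between the minima at the two ends of the path at B3LYP-D3(BJ)/ma-def2-SVP (with p functions on hydrogen) in a conductor-like polarizable continuum model of water. This step's reaction energy is better taken from ωB97M-V/def2-TZVP, which on the same geometries gives -35.6 kcal/mol.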